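Let me start with what the forecaster had in front of it: the structures, the bonds that change, the level, the medium and the question. It saw no number of the calculation, and you should keep that in mind as we go. Here is the step as drawn: `COC(=O)O[C:8]1=[C:9](OC)[CH2:2][S:5](=O)(=O)[CH2:3]1>>COC(=O)O[C:8]([C:9](OC)=[CH2:2])=[CH2:3].O=[S:5]=O`.

As drawn, from left to right, this step is a cheletropic loss of sulfur dioxide from a 3-sulfolene to a diene.

Read the ring off with me. It has five atoms: S5, C2, C9, C8 and C3. S5 carries two oxygens and sits between the two methylene carbons C2 and C3. C8 and C9 share the ring double bond, C9 carries the methoxy group, and C8 carries the oxygen of the carbonate group. What has to change? C2-S5 and C3-S5 break, C2-C9 and C8-C3 each rise to a double bond, and C9-C8 drops to a single bond.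

Now take the forecaster's seat. What barrier would you name? The forecaster reasoned that both oxygens would donate into the growing diene. It expected this donation to stabilize the transition state somewhat. It argued that two strong carbon-sulfur bonds would have to stretch at once. The forecaster judged the barrier from these two thoughts.

And the two bonds to sulfur? The forecaster expected them to be unequal at the transition state. It reasoned that the methoxy group would be the stronger donor and that the carbonate oxygen would be the weaker one. Stretching C3-S5 should spread allylic character over C3, C8 and C9, with the methoxy oxygen on C9 at the terminus to stabilize positive charge. Stretching C2-S5 should put the carbonate oxygen on C8 at that terminus instead. The forecaster concluded that C3-S5 would be the longer bond and that C2-S5 would be somewhat shorter. The forecaster pictured a central transition state, roughly midway between reactant and products.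

Now to the calculation. The path runs in one stage, and the transition state carries a single imaginary frequency of 304i cm-1.

How high does it lie? Energies are given in electronic energy at PBE0-D3(BJ)/def2-TZVP//B3LYP-D3(BJ)/def2-SVP in the gas phase, unless something else is named, and a barrier is counted from the reactant at its lowest located minimum. Does a continuum around the molecule move the barrier? Going from the gas phase to the SMD (solvation model based on density) continuum model of acetonitrile at B3LYP-D3(BJ)/def2-SVP, in electronic energy, moves the barrier, counted from the reactant at its lowest located minimum, by 1.0 kcal/mol, which counts as about the same. Likewise, going from the gas phase to the SMD (solvation model based on density) continuum model of toluene at B3LYP-D3(BJ)/def2-SVP, in electronic energy, moves the barrier, counted from the reactant at its lowest located minimum, by 0.1 kcal/mol, which counts as about the same. And how much hangs on the method? Keeping the structures of the saddle point and of the minima on both sides as B3LYP-D3(BJ)/def2-SVP gave them, the barrier in electronic energy above the reactant at its lowest located minimum in the gas phase is 18.5 kcal/mol at B3LYP-D3(BJ)/def2-SVP, 25.2 kcal/mol at B3LYP-D3(BJ)/def2-TZVP, 27.4 kcal/mol at M06-2X/6-311+G(d,p), 25.3 kcal/mol at PBE0-D3(BJ)/def2-SVP and 31.8 kcal/mol at PBE0-D3(BJ)/def2-TZVP. The blind forecast of 31.0 kcal/mol for the barrier in electronic energy above the reactant at its lowest located minimum at PBE0-D3(BJ)/def2-TZVP//B3LYP-D3(BJ)/def2-SVP in the gas phase lies 0.8 kcal/mol under the calculated value and counts as a hit. The step as a whole carries a reaction energy of 21.8 kcal/mol in electronic energy between the separate, relaxed molecules of the two sides at PBE0-D3(BJ)/def2-TZVP//B3LYP-D3(BJ)/def2-SVP in the gas phase.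

Let us go through the geometry bond by bond. Take C2-S5, where the calculation has C2-S5 at 1.84 Å at the reactant end of the path and C2-S5 at 2.07 Å at the transition state. The forecast of 2.35 Å for C2-S5 is 0.28 Å longer than the calculated value. Turn to the other bond, where the optimised structure has C3-S5 at 1.83 Å at the reactant end of the path and C3-S5 at 2.35 Å at the transition state. The forecast of 2.48 Å for C3-S5 is 0.13 Å longer than the calculated value and counts as a hit.

How far have the bonds come? By bond order is meant the Wiberg bond order in the IAO basis, by charge the IAO charge, at B3LYP-D3(BJ)/def2-SVP. You can read off C2-S5 with a bond order of 0.51 at the transition state and C3-S5 with a bond order of 0.35. The carbon skeleton of the ring shows C2-C9 with a bond order of 1.20, C8-C3 with a bond order of 1.34 and C9-C8 with a bond order of 1.40. Sulfur carries 1.93 e on S5 at the reactant end of the path and 1.58 e on S5 at the transition state. And the motion itself? C2-S5 makes up 31% of the stretching of the two breaking bonds in the imaginary mode, and C3-S5 makes up 69% of the stretching of the two breaking bonds in the imaginary mode. Put the bonds on a scale of progress next. C2-S5 has covered 35% of the way to its product bond order at the transition state, and C3-S5 has covered 54% of the way to its product bond order. The two breaking bonds have made 44% of their change in bond order on average, with a synchronicity of 0.78 at the transition state. What kind of transition state is this, then? The blind forecast that the transition state would be central holds: this is a central transition state. With the geometries unchanged, a better level, ωB97M-V/def2-TZVP, gives this step a barrier of 33.2 kcal/mol and a reaction energy of +13.9 kcal/mol.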